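Which bonds have to be made and broken in `CC[O:1][C@:4]1(COC(C)=O)[N:2]=[N:9]1>>CC[O:1][C:4]COC(C)=O.[N:2]#[N:9]`, and what does that step's barrier look like in two kinds of calculation?

The bonds to break are C4-N2 and C4-N9, the two ring bonds that tie C4 to the nitrogen atoms. As drawn, from left to right, this step is a loss of dinitrogen from a diazirine to a carbene. Take the reactant first, `CC[O:1][C@:4]1(COC(C)=O)[N:2]=[N:9]1`. It holds a three-membered ring of C4, N2 and N9, with a double bond between the two nitrogen atoms, and neither nitrogen carries anything outside the ring. C4 is the one ring carbon, and it bears two substituents. One is an ethoxy group, joined to C4 through O1. The other is a methylene carbon that carries the oxygen of an acetate ester. Between separate atoms, the drawing makes no new bond. On the right stand two molecules. In the open-chain `CC[O:1][C:4]COC(C)=O`, C4 is the carbene centre and now bears just two neighbours, O1 and the methylene carbon. The other molecule, `[N:2]#[N:9]`, is new: N2 and N9 have left the ring, and N2-N9 is drawn as a triple bond.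

The geometries come from B3LYP-D3(BJ)/def2-SVP; the barriers, electronic energies in the gas phase, count from the reactant at its lowest located minimum. +3.0 kcal/mol: by so much this step's barrier moves from B3LYP-D3(BJ)/def2-SVP, 25.9 kcal/mol, to ωB97M-V/def2-TZVP, 28.9 kcal/mol. Eight of ten of the 57 steps of its class computed alike show a move between -0.2 kcal/mol and +2.7 kcal/mol, with a median of +1.5 kcal/mol: this step lies over the upper end of that span. The class moves by +1.5 kcal/mol in the median, by less than its allowance; on a single step the median may help or not; for a next step of this class computed alike, add the class's median to its barrier at B3LYP-D3(BJ)/def2-SVP and allow 1.7 kcal/mol either way for the barrier at ωB97M-V/def2-TZVP: it held in eight of ten or more of these steps. This step's own barriers, 25.9 kcal/mol at B3LYP-D3(BJ)/def2-SVP and 28.9 kcal/mol at ωB97M-V/def2-TZVP, differ by 3.0 kcal/mol; with the median added the sum reads 27.4 kcal/mol and misses by 1.5 kcal/mol: within the allowance; the allowance is the greater distance from the median to an end of the span, so a step past the end nearer the median may still lie within it. This step does not belong to the 57 steps counted.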